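`Clc1ccccc1[C:9]([CH:8]=[C:5]=[O:2])=[O:4].FC(F)(F)[CH:10]=[O:7]`

The chlorophenyl ring sits on C9, which also carries the ketone oxygen O4 and is joined through C8 to the ketene carbon C5, the carbon that holds O2. In the second molecule the trifluoromethyl group sits on the aldehyde carbon C10, and O7 is the aldehyde oxygen. As drawn, the reaction is `Clc1ccccc1[C:9]([CH:8]=[C:5]=[O:2])=[O:4].FC(F)(F)[CH:10]=[O:7]>>FC(F)(F)[C@H:10]1[O:4][C:9](c2ccccc2Cl)=[CH:8][C:5](=[O:2])[O:7]1`.

As drawn, from left to right, this step is a [4+2] cycloaddition of an alpha-oxoketene with a carbonyl compound to a 1,3-dioxin-4-one.

Two bonds form, O4-C10 and C5-O7. The new ring of the drawn product has six members. In the drawing C9-C8 rises to a double bond, while O4-C9, C8-C5 and C10-O7 drop to single bonds.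

From these structures the forecaster reasoned that C5 would be strongly electrophilic and the natural first point of attack by the lone pair of O7. It thought that O4 would be only weakly nucleophilic while conjugated with the aryl ketone. The trifluoromethyl group was expected to make C10 a much better acceptor for the later O4-C10 closure. The forecaster concluded that C5-O7 should shorten first and that O4-C10 should stay long at the transition state. It judged that a transition state with one bond advanced and the other barely started would be central overall. The forecaster inferred that such strong asynchrony would make the path run in two stages through a single saddle point. The forecaster assumed that the very reactive ketene would make the cycloaddition facile.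

Now the path itself, from the reactant end. Barriers are counted from the complex of the two partners; unless something else is named they are given in electronic energy, in the gas phase, at B3LYP-D3(BJ)/def2-SVP. By bond order is meant the Wiberg bond order in the IAO basis. The atoms to watch are O4 with C10 and C5 with O7. 2% into the stretch of the path in which the bonds change, the electronic energy at B3LYP-D3(BJ)/def2-SVP in the gas phase stands at 3.6 kcal/mol above the complex of the two partners; O4-C10 is 2.28 Å long (bond order 0.11), C5-O7 is 2.50 Å long (0.04).

Where does the transition state lie? The transition state comes at 40% of the stretch of the path in which the bonds change. The blind forecast that the transition state would be central does not hold: judged by how far the bond changes have come, the transition state is early.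

How high is the saddle point? The calculation gives a barrier in electronic energy above the complex of the two partners at B3LYP-D3(BJ)/def2-SVP in the gas phase that comes to 6.2 kcal/mol. Beside it stands a barrier in electronic energy above the complex of the two partners at ωB97M-V/def2-TZVP//B3LYP-D3(BJ)/def2-SVP in the gas phase that comes to 9.2 kcal/mol. As to the height, the blind forecast of 12.0 kcal/mol for the barrier in electronic energy above the complex of the two partners at B3LYP-D3(BJ)/def2-SVP in the gas phase came out 5.8 kcal/mol too high.

At what point of the stretch does each new bond reach the middle of its change? O4-C10 reaches half of its change at 56% of the stretch of the path in which the bonds change; C5-O7 reaches half of its change at 63% of that stretch. For the sequence of the two bonds, the blind forecast that C5-O7 would change before O4-C10 along the path has the numbers leaning against it: they put O4-C10 ahead, though not by enough on every measure for a firm call. The forecast that the path would run in two stages does not hold: along the path the bonds change in one stage.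

Past the saddle point, the bonds to read are again O4-C10 and C5-O7. 75% into the stretch of the path in which the bonds change, the electronic energy at B3LYP-D3(BJ)/def2-SVP in the gas phase stands at 7.7 kcal/mol below the complex of the two partners; O4-C10 is 1.56 Å long (bond order 0.77), C5-O7 is 1.64 Å long (0.67). The point at 75% of that stretch is not the path's end: its energy stands 17.9 kcal/mol above the minimum at the product end of the path. For the whole step the calculation finds a reaction energy in electronic energy between the minima at the two ends of the path at B3LYP-D3(BJ)/def2-SVP in the gas phase that comes to -25.6 kcal/mol.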